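Notes to self on the fragmentation `C=[C:8](O)[CH2:1][NH:7][OH:4]>>[O-:4][NH+:7]=[CH2:1].C=[CH:8]O`. What the forecaster could see: the drawn structures, the list of bonds that change, the level and the medium. What it could not see: any number from the calculation.

Reading the structures. The reactant `C=[C:8](O)[CH2:1][NH:7][OH:4]` carries a hydroxylamine unit on a methylene carbon, C1, which is joined to the alkene carbon C8. In this step C8-H4 forms, C1-C8 breaks and O4-H4 breaks. The fragments are `[CH2:1]=[NH+:7][O-:4]`, drawn with a positive nitrogen and a negative oxygen, and `C=[CH:8]O`. The reacting atoms H4, O4, N7, C1 and C8 make up a ring of five atoms at the transition state.

Now the forecast. The forecaster reasoned that a ring of five atoms would force the hydrogen onto a bent path to C8. It reasoned that this bend, the charge separation to be built up in one fragment and the loss of a plain carbon-carbon single bond should make the barrier a costly one. The forecaster thought the hydroxyl group on C8 and the lone pair on nitrogen would ease things somewhat, but it expected the basic cost to stay. The forecaster assumed that the charge-separated fragment would make the products the costlier side, so it expected the saddle point to sit toward the products. On the hydrogen, the forecaster pictured H4 roughly midway between oxygen and carbon, and it guessed both bonds to H4 would be stretched accordingly.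

Then the calculation, geometry first. The calculation gives a saddle point with C8-H4 at 1.29 Å and C1-C8 at 1.96 Å and O4-H4 at 1.36 Å at the transition state. For reference, the ends of the path have an O4-H4 distance of 0.97 Å at the reactant end of the path and a C8-H4 distance of 1.10 Å at the product end of the path. The saddle point has a single imaginary frequency of 1106i cm-1. In that mode, O4-H4 makes up 51% of the stretching of the three forming and breaking bonds in the imaginary mode, and C8-H4 makes up 47% of the stretching of the three forming and breaking bonds in the imaginary mode.

A note on definitions: the charges are IAO charges and the bond orders are of Wiberg's kind, in the IAO basis, at B3LYP-D3(BJ)/def2-SVP. The calculation finds that on average the three forming and breaking bonds stand at 56% of their change in bond order at the transition state. Also, the path has a single stage.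

For the energy, energies are given in electronic energy at M06-2X/def2-TZVP//B3LYP-D3(BJ)/def2-SVP in the gas phase, unless something else is named, and a barrier is counted from the minimum at the reactant end of the path. The calculation gives a barrier of 58.8 kcal/mol in electronic energy above the minimum at the reactant end of the path at M06-2X/def2-TZVP//B3LYP-D3(BJ)/def2-SVP in the gas phase.

Verdicts, item by item. On the new bond to carbon: the blind forecast of 1.40 Å for C8-H4 at the transition state came out 0.11 Å too long, which counts as a hit. On the bond to oxygen: the forecast of 1.25 Å for O4-H4 came out 0.11 Å too short, which counts as a hit. On where the saddle point sits: the blind forecast that the transition state would be late does not hold: the saddle point is central. On the energy: the blind forecast of 45.0 kcal/mol for the barrier in electronic energy above the minimum at the reactant end of the path at M06-2X/def2-TZVP//B3LYP-D3(BJ)/def2-SVP in the gas phase came out 13.8 kcal/mol too low.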